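`C1CC1[C@@H:3]([CH2:1][CH:7]=[CH2:8])[CH:5]=[CH2:6]`

The question is which bonds change in this cyclopropyl-substituted diene and how high the barrier of the step stands.

C3 is the branch point of the reactant: it carries one hydrogen, a cyclopropyl ring, a vinyl group made of C5 and C6, and an allyl group made of C1, C7 and C8. These four substituents differ, so C3 is a stereocentre. The reaction as drawn is `C1CC1[C@@H:3]([CH2:1][CH:7]=[CH2:8])[CH:5]=[CH2:6]>>C1CC1/[CH:3]=[CH:5]\[CH2:6][CH2:8][CH:7]=[CH2:1]`. Read along the chain, the atoms run C6, C5, C3, C1, C7, C8. That chain has a double bond at each end, C5-C6 and C8-C7, and a single bond in the middle, C1-C3. C6 and C8 are terminal methylene ends, and C1 is the methylene group next to C3. This skeleton is that of a Cope rearrangement. One carbon-carbon bond forms and one breaks: C8-C6 forms and C1-C3 breaks. The double bonds move in the same step: C7-C1 rises to a double bond, C3-C5 rises to a double bond, C8-C7 drops to a single bond and C5-C6 drops to a single bond.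

In the product, C3 is an alkene carbon bearing the cyclopropyl ring, and the drawn double bond C3-C5 has that ring and C6 cis to each other. C6 and C8 are neighbouring methylene groups, and C7 and C1 make up a terminal vinyl group. At the transition state the reacting atoms form a ring of six atoms in a chair shape.

Each number in a solvent rests on single points at the gas-phase geometries, in electronic energy at B3LYP-D3(BJ)/def2-SVP, and is set against the gas phase; the barrier is counted from the minimum at the reactant end of the path; up to 0.5 kcal/mol counts as about the same. The cyclopropyl ring stays intact on C3 at both ends of the path. For this rearrangement the calculation gives a barrier of 31.5 kcal/mol in the gas phase. The conductor-like model raises the barrier by 0.2 kcal/mol in acetonitrile and raises it by 0.1 kcal/mol in toluene: both count as about the same as in the gas phase. SMD lowers the barrier by 0.3 kcal/mol in acetonitrile and lowers it by 0.4 kcal/mol in toluene: both count as about the same as in the gas phase. For each solvent the two continuum models, the conductor-like one and SMD, give barriers within 0.5 kcal/mol of each other. Charges are IAO charges. As drawn, the labelled atoms are the chain carbons C6, C5, C3, C1, C7 and C8; at them C8-C6 forms, C1-C3 breaks, C7-C1 and C3-C5 rise to a double bond, and C8-C7 and C5-C6 drop to a single bond. At the transition state the labelled atoms bear about as much charge, signs aside, as at the reactant end of the path. In every 100 steps computed alike whose labelled atoms bear about as much charge, signs aside, at the transition state, acetonitrile in the conductor-like model lowers the barrier in 48, raises it in 17 and leaves it about the same in 35: this step belongs to the 35 with about the same barrier; in SMD acetonitrile leaves this step's barrier about the same.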